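`C=C(OC)/[CH:5]=[CH:8]\[CH:4]=[CH:6]/[CH3:3]>>C=C(OC)[CH2:5]/[CH:8]=[CH:4]\[CH:6]=[CH2:3]`

`C=C(C(=O)OC)/[CH:5]=[CH:8]\[CH:4]=[CH:6]/[CH3:3]>>C=C(C(=O)OC)[CH2:5]/[CH:8]=[CH:4]\[CH:6]=[CH2:3]`

The two reactions drawn here belong to one class: read from left to right, each is a [1,5]-sigmatropic hydrogen shift.

One group separates the two structures: the methoxy member carries a methoxy group at the position where the methoxycarbonyl member carries a methoxycarbonyl group, and the carbon chain is the same in both. Each reactant is an open chain of seven carbons with three carbon-carbon double bonds in an alternating run. One end of the chain is a methylene carbon, doubly bonded to the unlabelled carbon that bears the group, and this carbon is joined to C5. From C5 the chain runs through C8, C4 and C6 to C3, with double bonds between C5 and C8 and between C4 and C6. C3 is a methyl carbon, and one of its hydrogens is H3. In both reactions the H3-C3 bond breaks and the H3-C5 bond forms. C3-C6 rises to a double bond; C4-C8 rises to a double bond; C6-C4 drops to a single bond; C8-C5 drops to a single bond. The changed group stands next to C5, the atom that gains the bond to H3. In each product C5 is a methylene carbon linking the substituted alkene unit to a diene that ends at C3, now a methylene end.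

Gaps of 1.0 kcal/mol or less are left uncalled; both members' barriers are counted from the reactant at its lowest located minimum; each structure is the one optimised in the gas phase, with the solvent model added by a single-point calculation; the numbers compared are electronic energies at B3LYP-D3(BJ)/def2-SVP.

In the gas phase the calculation gives 39.2 kcal/mol for the methoxy member and 37.1 kcal/mol for the methoxycarbonyl member; the gap is 2.1 kcal/mol, and the lower barrier is the methoxycarbonyl member's.

For the methoxy member the barrier in a conductor-like polarizable continuum model of acetonitrile is 39.7 kcal/mol, for the methoxycarbonyl member it is 37.6 kcal/mol; the methoxycarbonyl member's is the lower by 2.1 kcal/mol.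

Set against the gas phase, the conductor-like model of acetonitrile moves the methoxy member's barrier by +0.5 kcal/mol and the methoxycarbonyl member's by +0.5 kcal/mol; the gap, the methoxycarbonyl member's barrier less the methoxy member's, stays at -2.1 kcal/mol: unchanged to the tenth.

Across 155 counted pairs of 114 reactions in this class, 0.4 kcal/mol is the median size of a barrier's move and 0.2 kcal/mol that of a gap's; eight of ten gaps move by 0.6 kcal/mol or less; among the 61 pairs with a called gap in the gas phase the order is the same in the conductor-like model of acetonitrile for 56, the other way round for none and too close to call for 5; the count takes in this pair too.

Turning to a further pair of the class, the gap in the gas phase stands for the gap in the conductor-like model of acetonitrile, give or take 0.6 kcal/mol in eight cases of ten; against a gap's 0.2 kcal/mol, a barrier's own median move is 0.4 kcal/mol: twice as much or more; these numbers are on the change of medium alone, not on how true the continuum model is.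

The gap of this pair moves by 0.0 kcal/mol, which lies within the 0.6 kcal/mol that covers eight cases of ten; the pair's order holds: the methoxycarbonyl member has the lower barrier in the gas phase and in the conductor-like model of acetonitrile.

How often such an estimate holds was counted on some computed cases of the class; for further cases it may hold less often.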